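Here is the problem as it is set. You are given the step `C[C@H:8]([C:2]#[N:1])[C:6]#[CH:9]>>C[CH:8]=[C:6]=[CH:9][N+:1]#[C-:2]`. How high is the barrier above the reactant, and which of the two bonds, C8-C2 or C9-N1, has come further in its change at the transition state? Give the answer in this convention. The saddle point and the energies at ωB97X-D3/def2-TZVP are those of the data set of Grambow, Pattanaik and Green: enthalpies in the gas phase, each side as the set optimised it. The set checked that the motion of the imaginary mode fits the bonds that change and reports no path followed down from the saddle point. Bond orders (Wiberg, IAO basis) and IAO charges are ours, at B3LYP-D3(BJ)/def2-SVP on the set's geometries, as is any energy named at that level.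

Now look at the structures with me. In the reactant the cyano group hangs on C8 through its carbon, C2, and C8 also carries a methyl group and the alkyne of C6 and C9. In the product the same group sits on C9 through its nitrogen, N1, as an isocyanide. So C8-C2 breaks and C9-N1 forms. C8-C6 rises to a double bond. C6-C9 drops to a double bond. What ring do the reacting atoms make? Count them: C8, C2, N1, C9 and C6, a ring of five atoms.

What would you expect for the height? The forecaster reasoned that the cyano group is a poor migrating group, since its carbon end was thought to be tightly bound and its nitrogen end a weak nucleophile. It reasoned that the methyl group on C8 would help only slightly. For the geometry, the forecaster pictured a group bound weakly on both sides, and it expected both partial bonds to be long, with the forming one the shorter.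

How high is the climb, then? The calculation gives a barrier of 94.0 kcal/mol above the reactant. On that height: the blind forecast of 58.0 kcal/mol for the barrier lies 36.0 kcal/mol under the calculated value. For the two sides the calculation gives a reaction energy that comes to 14.6 kcal/mol. For the way back it gives a 79.4 kcal/mol reverse barrier above the product.

And the two distances? The calculation puts them at 2.34 Å for C9-N1 and 2.54 Å for C8-C2 at the transition state. On the forming bond: the forecast of 2.05 Å for C9-N1 is 0.29 Å shorter than the calculated value. On the breaking bond: the forecast of 2.12 Å for C8-C2 is 0.42 Å shorter than the calculated value.

How far has each bond changed there? In bond order, C8-C2 has made 78% of its change in bond order, and C9-N1 has made 14% of its change in bond order.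

The answer: a barrier of 94.0 kcal/mol above the reactant at ωB97X-D3/def2-TZVP; C8-C2 further along than C9-N1 at the transition state.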